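`C[C@@]1(CO)C[C@H:4]2[CH:9]=[N:1][C@@H:2]1[N:8]=[N:3]2>>C[C@@]1(CO)C[CH:4]=[CH:9][N:1]=[CH:2]1.[N:3]#[N:8]`

`CC1(C)C[C@@H:4]2[CH:9]=[N:1][C@H:2]1[N:8]=[N:3]2>>CC1(C)C[CH:4]=[CH:9][N:1]=[CH:2]1.[N:3]#[N:8]`

Read from left to right, both reactions drawn here are of one class: each is a retro-Diels-Alder loss of dinitrogen from the bridged adduct of an azine and an alkene or allene.

Same core in the hydroxymethyl member and the methyl member: a bicyclic cage built from six-membered rings. Bridgehead carbons are C2 and C4, tied by three bridges of two atoms each. Bridge one: N3 and N8, double-bonded to each other, with N3 on C4 and N8 on C2. Bridge two: C9 and N1, double-bonded to each other, with C9 on C4 and N1 on C2. Bridge three is all carbon and unlabelled: a methylene on C4 and a quaternary carbon on C2.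

Bond changes, identical in both members: C4-N3 and N8-C2 break, and no bond forms between atoms that start unbonded. C4-C9 rises to a double bond, C2-N1 rises to a double bond, N1-C9 drops to a single bond, and N3-N8 rises to a triple bond.

The quaternary carbon carries one methyl group in both members. Its other substituent is the one change: a hydroxymethyl group in the hydroxymethyl member, a second methyl group in the methyl member. That carbon is bonded directly to C2, so the changed group sits on a neighbour of a reacting atom, on no reacting atom itself.

Each member gives dinitrogen and a six-membered ring with one nitrogen, and the quaternary carbon stays in that ring with both its substituents.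

No structure is optimised anew for either level: the geometries are those of B3LYP-D3(BJ)/def2-SVP; for either member a barrier is the height above the reactant at its lowest located minimum; electronic energy and the gas phase apply to every barrier here; a gap is called only where it is larger than 1.0 kcal/mol.

At B3LYP-D3(BJ)/def2-SVP one finds a barrier of 11.0 kcal/mol for the hydroxymethyl member and of 7.5 kcal/mol for the methyl member, a gap of 3.5 kcal/mol with the methyl member as the lower.

At B3LYP-D3(BJ)/def2-TZVP the calculation gives 8.4 kcal/mol for the hydroxymethyl member and 6.1 kcal/mol for the methyl member; the gap is 2.3 kcal/mol, and the lower barrier is the methyl member's.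

The hydroxymethyl member's barrier moves by -2.6 kcal/mol from B3LYP-D3(BJ)/def2-SVP to B3LYP-D3(BJ)/def2-TZVP, the methyl member's by -1.4 kcal/mol; with its sign, as the methyl member's barrier less the hydroxymethyl member's, the gap reads -3.5 kcal/mol and then -2.3 kcal/mol: a move of 1.2 kcal/mol.

With 416 pairs of 385 reactions of this class counted, a single barrier moves by a median of 1.3 kcal/mol, the gap of a pair by a median of 0.1 kcal/mol, signs left aside; eight of ten gaps stay within 0.3 kcal/mol; the order that is called at B3LYP-D3(BJ)/def2-SVP, in 71 pairs, stands at B3LYP-D3(BJ)/def2-TZVP in 55, is turned round in none and is too close to call in 16; the class's count takes in this pair too.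

As for a further pair of this class, the gap at B3LYP-D3(BJ)/def2-TZVP is usually found within 0.3 kcal/mol of the gap at B3LYP-D3(BJ)/def2-SVP; a barrier by itself moves by 1.3 kcal/mol in the median, at least twice as far as a gap (0.1 kcal/mol); none of these numbers says how accurate either level is.

Here the gap moves by 1.2 kcal/mol, which is beyond the allowance of 0.3 kcal/mol; the order of the two holds, with the methyl member the lower at B3LYP-D3(BJ)/def2-SVP as at B3LYP-D3(BJ)/def2-TZVP.

How often such an estimate holds was counted on some computed cases of the class; for further cases it may hold less often.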